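Which groups sit on or next to the reacting atoms of `Cl[C:9]#[N+:6][O-:1].O=C1C=CC(=O)[CH:4]=[C:3]1Cl>>O=C1C=CC(=O)[C@H:4]2[O:1][N:6]=[C:9](Cl)[C@@:3]12Cl`? The step drawn here, read from left to right, is a 1,3-dipolar cycloaddition of a nitrile oxide to an alkene.

What does the nitrile oxide bring? In `Cl[C:9]#[N+:6][O-:1]`, a chlorine sits on C9, and C9 is triple-bonded to N6. N6 carries the formal plus charge and its neighbour O1 the formal minus charge.

What does the alkene bring? In `O=C1C=CC(=O)[CH:4]=[C:3]1Cl`, a benzoquinone with one chlorine, the reacting double bond is C3-C4. C3 bears the chlorine and C4 bears a hydrogen. Each of the two is also bonded to a carbonyl carbon of the ring.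

Which bonds change? C9-C3 forms, joining the two chlorine-bearing carbons. O1-C4 forms at the carbon that bears the hydrogen. C9-N6 drops to a double bond, and C3-C4 drops to a single bond.

What does the product look like? In `O=C1C=CC(=O)[C@H:4]2[O:1][N:6]=[C:9](Cl)[C@@:3]12Cl`, a new ring runs through O1, N6, C9, C3 and C4, and it shares C3-C4 with the carbocycle. C3 now has bonds to chlorine, C9, C4 and a carbonyl carbon. The product carries no formal charges.

Every barrier is taken from the separated molecules; all barriers rest on electronic energies from B3LYP-D3(BJ)/def2-SVP; nothing was optimised in a solvent model: the gas-phase geometries are kept, and the energy in such a model is computed on them as they are.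

For this step the calculation gives a barrier of 4.1 kcal/mol in the gas phase and of 4.9 kcal/mol in a conductor-like polarizable continuum model of toluene: the change of medium shifts the barrier by +0.8 kcal/mol.

Looking at all 1,540 counted steps of this class, the same change of medium shifts the barrier by +0.9 kcal/mol in the median, and by +0.5 kcal/mol to +1.5 kcal/mol in eight of ten; this step is one of the counted; it lies within that span.

For a further step that belongs to this class, the barrier in the conductor-like model of toluene is estimated as the one in the gas phase plus 0.9 kcal/mol; the margin that goes with the estimate is 0.6 kcal/mol, the farthest that the span runs from its median; the margin is as wide as the shift scatters in the class and says nothing of a model's accuracy; more than half of the median shift is margin here (0.6 kcal/mol of 0.9 kcal/mol): the direction carries to a further step, the size much less so.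

This step's barrier by the rule is 4.1 kcal/mol plus 0.9 kcal/mol, which is 5.0 kcal/mol, and the calculation in the conductor-like model of toluene has 4.9 kcal/mol, and that leaves 0.1 kcal/mol, inside the margin; without the 0.9 kcal/mol of the rule the gap is 0.8 kcal/mol.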